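`C[CH2:9]OC(N)(N)[CH:8]=[O:1]`

Start with the ring of four reacting atoms at the saddle point, C9, C8, O1 and H9, in this reaction: `C[CH2:9]OC(N)(N)[CH:8]=[O:1]>>C[CH:9]1OC(N)(N)[CH:8]1[OH:1]`. Sorted by what happens to the bonds, this step stands with steps that start from one molecule, from two public data sets, recomputed at one level, in which likewise a carbon-carbon bond forms, a hydrogen-oxygen bond forms, a carbon-hydrogen bond breaks and a carbon-oxygen double bond becomes a single bond. Membership goes by the changing bonds and by which of them share an atom, not by what else the molecule bears; the largest member has 10 non-hydrogen atoms.

The reactant is a single open-chain molecule. Its central carbon, unlabelled, bears two amino groups, an ethoxy group and a formyl group. C9 is the methylene carbon of the ethoxy group: it carries the methyl group, the ether oxygen and two hydrogens, of which H9 is one. C8 is the formyl carbon, with one hydrogen, a double bond to O1 and a bond to the central carbon. Between C9 and C8 stand the ether oxygen and the central carbon. Now the changes: C9-H9 breaks and O1-H9 forms, which puts H9 on the oxygen. C9-C8 forms, and C8-O1 drops to a single bond. New in the product is a four-membered ring of C9, the ether oxygen, the central carbon and C8. C9 now bears the methyl group and one hydrogen; C8 bears one hydrogen and a hydroxyl group.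

The two barriers told here count from the minimum at the reactant end of the path; in this class one molecule passes through the saddle point; all at B3LYP-D3(BJ)/def2-SVP in the gas phase, the geometries and harmonic frequencies too. The energy that vibrations keep at absolute zero, the zero-point energy, differs between starting point and saddle point: that difference is added to the electronic barrier. This step has an electronic barrier of 82.5 kcal/mol; with zero-point energy it stands at 79.2 kcal/mol: a correction of -3.3 kcal/mol. 96 of this class's steps give a median correction of -3.5 kcal/mol; their middle four fifths span -4.5 kcal/mol to -2.6 kcal/mol; the step told here lies inside that range. The rule to carry over: electronic barrier less 3.5 kcal/mol gives the barrier with zero-point energy, within 1.0 kcal/mol for at least four in five counted steps. 82.5 kcal/mol less 3.5 kcal/mol leaves 79.0 kcal/mol; computed: 79.2 kcal/mol; the gap, 0.2 kcal/mol, lies inside the margin.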